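`Fc1cccc([C:5]#[N+:1][O-:9])c1.C/[CH:2]=[CH:4]/C=O`

To the forecaster the two drawn structures looked like one ring closure, in which the three-atom unit C5, N1 and O9 of one molecule would add across the carbon-carbon double bond of the other. The reaction is `Fc1cccc([C:5]#[N+:1][O-:9])c1.C/[CH:2]=[CH:4]/C=O>>C[C@@H:2]1[C:5](c2cccc(F)c2)=[N:1][O:9][C@H:4]1C=O`, and partner A is `[O-:9][N+:1]#[C:5]c1cccc(F)c1`, which bears N1, C5 and O9, and partner B is `C/[CH:2]=[CH:4]/C=O`, which bears C2 and C4. As drawn, C5-C2 forms and O9-C4 forms, and the product holds a ring of five atoms built from C2, C5, N1, O9 and C4. C2 carries the methyl group and C4 carries the aldehyde group.

The forecaster reasoned that the aldehyde group pulls electron density out of the alkene. It expected the leading interaction to run from a filled orbital of the three-atom unit into the empty orbital of the alkene. The forecaster thought that this empty orbital has its largest lobe on C2, so the orbital match should be strongest at that carbon. The oxygen end was thought to be the weaker partner toward a carbon that bears the aldehyde group. From this the forecaster inferred that the carbon-carbon contact would be the shorter of the two at the saddle point. Both distances were still expected to be long, with alkene and three-atom unit only slightly bent, and the transition state should therefore lie early. For the barrier the forecaster assumed an electronic part of moderate height, on which an entropic penalty for joining two separate molecules would come.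

The geometry comes before the energies. The optimised saddle point, with the aldehyde carbonyl group s-cis to the reacting double bond, has the reacting atoms in a ring of five atoms and shows a single imaginary frequency of 381i cm-1. At the carbon end the calculation places C5-C2 at 2.14 Å at the transition state, against C5-C2 at 1.52 Å at the product end of the path. On this distance, the blind forecast of 2.18 Å for C5-C2 at the transition state is 0.04 Å longer than the calculated value and counts as a hit. The oxygen end shows O9-C4 at 2.38 Å, and the finished ring has O9-C4 at 1.44 Å at the product end of the path. The blind forecast of 2.42 Å for O9-C4 at the transition state is 0.04 Å longer than the calculated value and counts as a hit.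

How much bonding these distances carry is a matter of bond orders, and here charges are IAO charges and bond orders are Wiberg bond orders in the IAO basis, at B3LYP-D3(BJ)/def2-SVP. The computed structure has C5-C2 with a bond order of 0.34 at the transition state and O9-C4 with a bond order of 0.19. Among the bonds of the two partners that give up order, the saddle point has C5-N1 with a bond order of 2.03, C2-C4 with a bond order of 1.54 and O9-N1 with a bond order of 1.43. The two forming bonds have made 27% of their change in bond order on average. As to the position of the saddle point on the path, the blind forecast that the transition state would be early holds: the transition state is early.

The orbital energies of the separate partners belong to the same question of which interaction counts: the gap from the HOMO of partner B to the LUMO of partner A at B3LYP-D3(BJ)/def2-SVP, 5.2 eV, is larger than the gap from the HOMO of partner A to the LUMO of partner B at B3LYP-D3(BJ)/def2-SVP, 4.9 eV. Between the two molecules the calculation finds a net charge of 0.02 e on partner A at the transition state and a net charge of -0.02 e on partner B at the transition state.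

The energies remain, and their convention is stated once: barriers are counted from the separated molecules; unless something else is named they are given in free energy (harmonic, 1 atm), in the gas phase, at ωB97M-V/def2-TZVP//B3LYP-D3(BJ)/def2-SVP. The ring closure comes with a -28.0 kcal/mol reaction energy in free energy (harmonic, 1 atm) between the separate, relaxed molecules of the two sides at ωB97M-V/def2-TZVP//B3LYP-D3(BJ)/def2-SVP in the gas phase. A continuum medium changes the climb as follows: going from the gas phase to the SMD (solvation model based on density) continuum model of toluene at B3LYP-D3(BJ)/def2-SVP, in electronic energy, raises the barrier, counted from the separated molecules, by 2.1 kcal/mol. The functional and basis set matter as well: the same geometries give a 21.9 kcal/mol barrier in free energy (harmonic, 1 atm) above the separated molecules at B3LYP-D3(BJ)/def2-SVP in the gas phase. With another functional the result is a 28.2 kcal/mol barrier in free energy (harmonic, 1 atm) above the separated molecules at M06-2X/6-311+G(d,p)//B3LYP-D3(BJ)/def2-SVP in the gas phase. The reference value is a 27.4 kcal/mol barrier in free energy (harmonic, 1 atm) above the separated molecules at ωB97M-V/def2-TZVP//B3LYP-D3(BJ)/def2-SVP in the gas phase. For the height of the barrier, the blind forecast of 22.0 kcal/mol for the barrier in free energy (harmonic, 1 atm) above the separated molecules at ωB97M-V/def2-TZVP//B3LYP-D3(BJ)/def2-SVP in the gas phase lies 5.4 kcal/mol under the calculated value.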